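I start from the drawing: `COC(=O)C[C:3]([C-:2](C#N)[N+:8](C)=[CH2:9])=[O:4]>>COC(=O)C[C:3]1=[C:2](C#N)[N:8](C)[CH2:9][O:4]1`. C3 is a carbonyl carbon. It holds O4, and on its other side a methylene that leads to the methyl ester group. C2 carries the formal negative charge. It bears the cyano group and N8. N8 carries the formal positive charge. It bears a methyl group and a double bond to the methylene end, C9. I trace the chain: O4, C3, C2, N8, C9. The two ends of that chain are the atoms that join.

The step drawn here, read from left to right, is a ring closure of an acyl azomethine ylide to a 4-oxazoline.

Now I list what has to change. One bond forms: C9-O4. No bond breaks outright. The electrons still have to shift. N8-C9 drops to a single bond, C3-O4 drops to a single bond, and C2-C3 rises to a double bond. The product holds a five-membered ring. I have three questions. How close are the two ends at the saddle point? How far has each bond moved there? Which way does charge shift on the two ends?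

By bond order is meant the Wiberg bond order in the IAO basis, by charge the IAO charge, at B3LYP-D3(BJ)/def2-SVP.

I take the new bond to begin with. The optimised saddle point has a C9-O4 distance of 2.00 Å at the transition state, and the step ends with a C9-O4 distance of 1.46 Å at the product end of the path. At the saddle point I read a bond order of 0.39 for C9-O4 at the transition state. C9-O4 has made 37% of its change in bond order. The three other bonds stand there with a bond order of 1.43 for N8-C9, a bond order of 1.44 for C3-O4 and a bond order of 1.36 for C2-C3. I place this point on the path: the saddle point is early. I also settle the shape: along the path the bonds change in one stage.

Charge next. At the methylene end, the reactant has -0.19 e on C9 at the reactant end of the path, and the saddle point has -0.02 e on C9 at the transition state. At the oxygen end, the reactant has -0.46 e on O4 at the reactant end of the path, and the saddle point has -0.43 e on O4 at the transition state.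

How high is the climb? Unless something else is named, an energy here is an electronic energy at ωB97X-D/def2-SVP on geometries from B3LYP-D3(BJ)/def2-SVP in the gas phase, and a barrier is counted from the reactant at its lowest located minimum. For this ring closure I get a barrier in electronic energy above the reactant at its lowest located minimum at ωB97X-D/def2-SVP//B3LYP-D3(BJ)/def2-SVP in the gas phase that comes to 8.0 kcal/mol.

Where does the step end? The calculation places it at a reaction energy in electronic energy between the separate, relaxed molecules of the two sides at ωB97X-D/def2-SVP//B3LYP-D3(BJ)/def2-SVP in the gas phase that comes to -7.1 kcal/mol.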